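A: Start with the drawing of the reactant, `C1=[CH:5][C:6]12C[C-:3]=[O+:9]2`. C6 is a spiro carbon. It belongs to a three-membered carbon ring that holds a double bond, and C5 is one of the two alkene carbons of that ring. C6 also belongs to a four-membered ring made of O9, C3 and a methylene group.

B: And the charges?

A: C3 is drawn with a negative formal charge and a double bond to O9, which is drawn positive. C3 has two neighbours only, O9 and the methylene carbon.

B: Now the product, `C1=[CH:5][C:3]23C[C:6]12[O:9]3`. What do you read there?

A: C3 is joined to four atoms: C5, C6, O9 and the methylene carbon. No formal charges are left. C3, C6 and O9 make a three-membered ring with oxygen in it, and C5 now hangs on C3.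

B: Then list the bonds.

A: C3-C6 forms across the four-membered ring. C3-C5 forms as well. C6-C5 breaks. C3-O9 drops to a single bond. The alkene carbon C5 moves from C6 to its new neighbour C3, and the small carbon ring becomes a four-membered one.

B: Three questions, then. How high is the climb? Where on the path does the transition state lie? And of the two new bonds at C3, which changes first?

A: We need conventions for that: barriers are counted from the minimum at the reactant end of the path; unless something else is named they are given in electronic energy, in the gas phase, at B3LYP-D3(BJ)/def2-SVP. Also, the bond orders are of Wiberg's kind, in the IAO basis.

B: Fine. Take a point on the way up and look at the triangle C3, C6, C5. How do the three distances stand there?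

A: In the calculation, 27% into the stretch of the path in which the bonds change, the electronic energy at B3LYP-D3(BJ)/def2-SVP in the gas phase stands at 40.4 kcal/mol above the minimum at the reactant end of the path; C3-C6 is 1.72 Å long (bond order 0.32), C3-C5 is 2.42 Å long (0.10), C6-C5 is 1.61 Å long (0.74).

B: Next, the top itself. Where is it?

A: On that scale, the transition state lies at 36% of the stretch of the path in which the bonds change.

B: And its height?

A: The computed path has a barrier of 41.7 kcal/mol in electronic energy above the minimum at the reactant end of the path at B3LYP-D3(BJ)/def2-SVP in the gas phase. A single-point energy on the same geometries leaves a barrier of 39.7 kcal/mol in electronic energy above the minimum at the reactant end of the path at ωB97M-V/def2-TZVP//B3LYP-D3(BJ)/def2-SVP in the gas phase.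

B: My third question concerned the two bonds that C3 makes. What is their sequence?

A: As for the sequence, along the path C3-C6 changes before C3-C5.

B: Can that be pinned to places on the path?

A: Yes: C3-C6 reaches half of its change at 38% of the stretch of the path in which the bonds change, and C3-C5 reaches half of its change at 60% of that stretch.

B: Is there a pause anywhere, or does it all run through?

A: Along the path the bonds change in one stage.

B: Then go to the product end. I want to see the same triangle again, with C5 at its new partner, and the energy that remains.

A: Close to the end, 97% into the stretch of the path in which the bonds change, the electronic energy at B3LYP-D3(BJ)/def2-SVP in the gas phase stands at 2.4 kcal/mol above the minimum at the reactant end of the path; C3-C6 is 1.60 Å long (bond order 0.75), C3-C5 is 1.72 Å long (0.87), C6-C5 is 2.03 Å long (0.07).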